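`c1ccc(C[CH2:1]/[CH:10]=[CH:2]\[CH:11]=[CH:5]/[CH:4]=[CH2:3])cc1>>c1ccc(C/[CH:1]=[CH:10]/[CH:2]=[CH:11]\[CH:5]=[CH:4]/[CH3:3])cc1`

`NC(=O)[CH2:1]/[CH:10]=[CH:2]\[CH:11]=[CH:5]/[CH:4]=[CH2:3]>>NC(=O)/[CH:1]=[CH:10]/[CH:2]=[CH:11]\[CH:5]=[CH:4]/[CH3:3]`

The two reactions drawn here belong to one class: read from left to right, each is a [1,7]-sigmatropic hydrogen shift.

Same core in the benzyl member and the carbamoyl member: an open chain of seven carbons, in the order C1, C10, C2, C11, C5, C4, C3. As drawn, C10-C2, C11-C5 and C4-C3 are the three conjugated double bonds of the reactant. C3 is a methylene end. C1, at the opposite end, is a saturated carbon and carries H1. In both reactions, H1-C1 breaks and H1-C3 forms, so H1 ends up on the opposite end of the chain. C10-C2, C11-C5 and C4-C3 each drop to a single bond, and C1-C10, C2-C11 and C5-C4 each rise to a double bond.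

Now the one change. In the benzyl member, C1 carries a benzyl group, a methylene carbon bearing a phenyl ring. In the carbamoyl member, C1 carries a carbamoyl group, a carbonyl carbon bearing an amino group. Either way, the group sits directly on a reacting atom, the carbon that loses H1. Each product again has three conjugated double bonds, with C3 now a methyl end and C1 a doubly bonded carbon that still carries its group.

Both members' barriers are counted from the reactant at its lowest located minimum; the level and the medium stay the same throughout: B3LYP-D3(BJ)/def2-SVP, in the gas phase; which barrier is the lower is said only for gaps over 1.0 kcal/mol; both kinds of energy are computed on one set of geometries, optimised at B3LYP-D3(BJ)/def2-SVP, with the harmonic frequencies from there; the zero-point-corrected energy is the electronic energy plus the zero-point energy of the harmonic vibrations.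

In electronic energy, the benzyl member has a barrier of 22.3 kcal/mol and the carbamoyl member one of 18.9 kcal/mol: the carbamoyl member has the lower barrier, by 3.4 kcal/mol.

In the zero-point-corrected energy the barrier is 19.4 kcal/mol for the benzyl member and 16.1 kcal/mol for the carbamoyl member; the carbamoyl member's is the lower by 3.3 kcal/mol.

From electronic energy to the zero-point-corrected energy the benzyl member's barrier moves by -2.9 kcal/mol and the carbamoyl member's by -2.8 kcal/mol: the gap (the carbamoyl member's barrier less the benzyl member's) goes from -3.4 kcal/mol to -3.3 kcal/mol and so moves by 0.1 kcal/mol.

Across 164 counted pairs of 66 reactions in this class, 2.6 kcal/mol is the median size of a barrier's move and 0.1 kcal/mol that of a gap's; eight of ten gaps move by 0.2 kcal/mol or less; among the 102 pairs with a called gap in electronic energy the order is the same in the zero-point-corrected energy for 97, the other way round for none and too close to call for 5; the count takes in this pair too.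

Where a further pair of the class comes in, carry the gap over from electronic energy to the zero-point-corrected energy unchanged and allow 0.2 kcal/mol, which covers eight cases of ten; a barrier by itself moves by 2.6 kcal/mol in the median, at least twice as far as a gap (0.1 kcal/mol); these numbers leave aside how near the harmonic treatment comes to the truth.

Worked on this pair: a move of 0.1 kcal/mol, within the allowance of 0.2 kcal/mol; the pair's order holds: the carbamoyl member has the lower barrier in electronic energy and in the zero-point-corrected energy.

How often such an estimate holds was counted on some computed cases of the class; for further cases it may hold less often.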